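The forecaster saw two drawn reactants, one drawn product and the list of bonds that change. It saw no energy, no length and no geometry of the saddle point. The reactants are the hydrazine `C[N:6](N)[CH2:1]C` and formamide `N[CH:2]=[O:9]`. The product is the single molecule `C[N:6](N)[CH:2](N)[O:9][CH2:1]C`.

Reading the drawings side by side is simple enough. In the hydrazine, N6 carries a methyl group, an amino group and the ethyl group, whose methylene carbon is C1. In formamide, C2 is the carbonyl carbon and O9 its oxygen. In the product, N6 is bonded to C2, and the ethyl group is attached to O9. N6-C2 forms, C1-O9 forms and C1-N6 breaks. The double bond C2-O9 drops to a single bond. The four reacting atoms, C1, N6, C2 and O9, make up a ring of four atoms at the transition state.

From the structures alone the forecaster expected a very high barrier. It reasoned that no charged partner, acid or catalyst helps the step. It argued that an unactivated single bond between a saturated carbon and nitrogen would have to be given up. In the forecaster's view, C1 would have to accept the oxygen from the same side from which the nitrogen leaves, and it thought that this would give poor orbital overlap. The forecaster judged the amide carbonyl carbon to be a weak electrophile, since the amino group was thought to donate into it. It thought that the amino group on N6 might make N6 somewhat more nucleophilic, and that the methyl group on C1 could give some support to cationic character there. The forecaster concluded that these helps would only trim the barrier.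

As to geometry, the forecaster pictured the ethyl group held between nitrogen and oxygen by two long partial bonds. It expected C1-N6 to be stretched well beyond an ordinary single bond, and it expected C1-O9 to stand well beyond an ether bond. The forecaster reasoned that both bonds to C1 would be about equally stretched, so it guessed a central transition state.

The energies are electronic energies at B3LYP-D3/TZVP in the gas phase, each side as the set optimised it, each molecule on its own: the energies and the saddle point come from the RGD1 data set, which assigned the saddle point to this reaction with a trained classifier and reports no path followed from it at a DFT level. Ours are the bond orders (Wiberg, IAO basis) and the IAO charges, at B3LYP-D3(BJ)/def2-SVP on the set's geometries.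

The geometry of the saddle point comes before the energies, and the migrating carbon is the place to look. On the oxygen side the optimised structure has C1-O9 at 2.13 Å at the transition state. The forecast of 2.02 Å for C1-O9 was 0.11 Å too short, which counts as a hit. On the nitrogen side of the same carbon stands C1-N6 at 2.19 Å. For this breaking bond, the forecast of 2.10 Å for C1-N6 was 0.09 Å too short, which counts as a hit. The remaining new bond, between the hydrazine nitrogen and the carbonyl carbon, appears as N6-C2 at 1.54 Å.

Bond orders tell how much bonding these distances carry. The two contacts of the ethyl carbon show C1-O9 with a bond order of 0.39 and C1-N6 with a bond order of 0.38. Around the carbonyl carbon the calculation finds N6-C2 with a bond order of 0.83 and C2-O9 with a bond order of 1.18.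

Set against each bond's whole change between reactant and product, these values become shares. For the two forming bonds, N6-C2 has made 85% of its change in bond order, and C1-O9 has made 41% of its change in bond order. For the breaking bond, C1-N6 has made 63% of its change in bond order. On average the three forming and breaking bonds stand at 63% of their change in bond order. Where that places the saddle point between the two sides: the blind forecast that the transition state would be central does not hold: the saddle point is late.

Now the energies. Between the reactants and the aminal ether product there is a reaction energy that comes to 5.4 kcal/mol. The way back has a 59.3 kcal/mol reverse barrier above the product. In the forward direction the computed climb is a 64.7 kcal/mol barrier above the separate reactants. On this height, the blind forecast of 80.0 kcal/mol for the barrier was 15.3 kcal/mol too high.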